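Student: How high is the barrier when `C=C=C(O)C=C(C)C` closes to `C=C1[C@@H]2C(C)(C)[C@@]12O`, and what does the saddle point look like?

Let us begin with what a forecaster, shown only the structures, thought on seeing them. The forecaster reasoned that two pi bonds of a conjugated system would be given up to build a pair of fused three-membered rings. It reasoned that the product should therefore sit high above the reactant. From that, the forecaster concluded that the transition state should be late and should look like the product.

Before going on, read the drawing for yourself: `C=[C:4]=[C:6](O)[CH:5]=[C:1](C)C>>C=[C:4]1[C@@:6]2(O)[C@H:5]1[C:1]2(C)C`. Four carbon atoms take part, C4, C6, C5 and C1. Between reactant and product, C6-C1 forms and C5-C4 forms. The hydroxyl group stands on C6, and the two methyl groups stand on C1. The methylene group on C4 is drawn with its double bond on both sides.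

On the two new bonds the forecaster expected unequal lengths. The forecaster argued that C4 could bend with little resistance toward C5, so it expected the contact between C5 and C4 to be the tighter one. The forecaster thought that the methyl groups and the hydroxyl group would hold C6 and C1 apart at the saddle point. On the barrier, the forecaster reasoned that the hydroxyl group might soften it by donating electron density, but it expected that help to be outweighed by the cost of building the two small rings.

Now to the calculation, beginning with the geometry. The saddle point of the calculation shows C6-C1 at 1.63 Å and C5-C4 at 2.15 Å at the transition state. A word on definitions comes next: the charges are IAO charges and the bond orders are of Wiberg's kind, in the IAO basis, at B3LYP-D3(BJ)/def2-SVP on the data set's geometries. On how far each new bond has come, the calculation gives that C6-C1 has made 70% of its change in bond order at the transition state, and that C5-C4 has made 56% of its change in bond order. The bonds of the old framework appear as C6-C4 with a bond order of 1.27, C6-C5 with a bond order of 0.88 and C1-C5 with a bond order of 1.09.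

For your question about height we need a convention: energies are given in electronic energy at B3LYP-D3/TZVP in the gas phase, unless something else is named, and a barrier is counted from the reactant as the data set optimised it on its own. The energies are the RGD1 data set's own, at B3LYP-D3/TZVP; the set assigned the saddle point to this reaction with a trained classifier and reports no path followed from it at a DFT level; bond orders and charges are ours, at B3LYP-D3(BJ)/def2-SVP on the data set's geometries. The calculation gives a barrier of 70.4 kcal/mol in electronic energy at B3LYP-D3/TZVP in the gas phase (above the reactant as the data set optimised it on its own). Between the two sides it gives a reaction energy of 24.5 kcal/mol in electronic energy at B3LYP-D3/TZVP in the gas phase (between the molecules of the two sides, each as the data set optimised it on its own). For the way back it gives a reverse barrier of 45.9 kcal/mol in electronic energy at B3LYP-D3/TZVP in the gas phase (above the product as the data set optimised it on its own).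

Then the verdicts, item by item. On the character of the saddle point: the blind forecast that the transition state would be late holds: the transition state is late. On the bond next to the methyl groups: the blind forecast of 2.15 Å for C6-C1 at the transition state came out 0.52 Å too long. On the other new bond: the forecast of 1.85 Å for C5-C4 came out 0.30 Å too short. On the height: the blind forecast of 52.0 kcal/mol for the barrier in electronic energy at B3LYP-D3/TZVP in the gas phase (above the reactant as the data set optimised it on its own) came out 18.4 kcal/mol too low.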